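Notes to self on the addition of `N=C=O` to `CC(=C=N)NO`, labelled as `C[C:3](=[C:1]=N)[NH:2]O.O=[C:9]=[NH:4]>>[H]/N=[C:1]([C:9](=O)[NH2:4])/[C:3](C)=[N:2]/O`.

Start with what sits where. C1 is the middle carbon of a cumulated unit: on one side it is doubly bonded to an unlabelled imine nitrogen, on the other to C3. C3 carries a methyl group and N2. N2 carries a hydroxyl group and H2. In the other molecule C9 is again a cumulated carbon, with oxygen on one side and N4 on the other, and N4 has a hydrogen of its own. In the product `[H]/N=[C:1]([C:9]([NH2:4])=O)/[C:3](C)=[N:2]/O` the new bond C9-C1 joins the two molecules, and the former H2 now stands on N4, which makes that end a primary amide. So C9-C1 forms, N4-H2 forms and N2-H2 breaks. As drawn, C1-C3 drops to a single bond, C3-N2 rises to a double bond, and C9-N4 drops to a single bond. The atoms C1, C3, N2, H2, N4 and C9 make up the six-membered ring of the transition state.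

Now the forecast made from the structures alone. The forecaster reasoned that the lone pair on N2 pushes through C3 and makes C1 the attacking carbon, with C9 as its electrophilic target. It reasoned that this push and pull should keep the barrier moderate. The forecaster argued that making the carbon-carbon bond would pile negative charge on N4 and positive charge on N2, and that only then would H2 be ready to move. The carbon-carbon bond was therefore expected to change ahead of the hydrogen transfer. The forecaster pictured a charge-separated region that would not be a minimum, so that the path would run in two stages over a single saddle point. The saddle point itself was expected to be central, with H2 still on N2.

Two conventions for what comes next: the bond orders are of Wiberg's kind, in the IAO basis and the charges are IAO charges. Also, barriers are counted from the complex of the two partners; unless something else is named they are given in electronic energy, in the gas phase, at B3LYP-D3(BJ)/def2-SVP.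

Where do the atoms of the ring stand at the reactant end of the path? There, 3% into the stretch of the path in which the bonds change, the electronic energy at B3LYP-D3(BJ)/def2-SVP in the gas phase stands at 14.3 kcal/mol above the complex of the two partners; C9-C1 is 2.69 Å long (bond order 0.03), N4-H2 is 1.97 Å long (0.05), N2-H2 is 1.02 Å long (0.85). The thing to watch next is the gap between the two carbons, set against the two distances to H2. Close to the top of the profile, 51% into that stretch the energy stands at 21.9 kcal/mol; C9-C1 is 2.09 Å long (bond order 0.34), N4-H2 is 1.74 Å long (0.15), N2-H2 is 1.06 Å long (0.74).

The top itself comes out as a barrier of 22.1 kcal/mol in electronic energy above the complex of the two partners at B3LYP-D3(BJ)/def2-SVP in the gas phase. A single point on the same geometry has a barrier of 26.3 kcal/mol in electronic energy above the complex of the two partners at ωB97M-V/def2-TZVP//B3LYP-D3(BJ)/def2-SVP in the gas phase. On the height: the blind forecast of 18.0 kcal/mol for the barrier in electronic energy above the complex of the two partners at B3LYP-D3(BJ)/def2-SVP in the gas phase lies 4.1 kcal/mol under the calculated value.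

How do the three bonds line up along the path? For the carbon-carbon bond, C9-C1 is half changed at 60% of the stretch of the path in which the bonds change, while for the hydrogen's new bond N4-H2 is half changed at 79% of that stretch. Turning to the sequence, the blind forecast that C9-C1 would change before N4-H2 along the path holds: along the path C9-C1 changes before N4-H2. Along the path N2-H2 and N4-H2 change together.

As for the number of stages, the blind forecast that the path would run in two stages does not hold: the path runs in one stage. The forecast that the transition state would be central does not hold: judged by how far the bond changes have come, the transition state is early.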